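Start with what hangs on the atoms that react. In `CC(=O)/[CH:1]=[N+:9](\C)[CH2-:5]`, C1 carries one hydrogen and an acetyl group, so a ketone carbonyl stands right next to a reacting carbon. C1 is double-bonded to N9, the middle atom of the three, which holds a methyl group and the formal plus charge. On the other side of N9 stands C5, a bare methylene end with the formal minus charge. In `COC(=O)O[CH:7]=[CH2:3]`, C7 carries one hydrogen and the oxygen of a methoxycarbonyloxy group, and C3, its partner in the double bond, is a bare methylene end. So each molecule has one end with a group on it and one end with only hydrogens. As drawn, the step is `CC(=O)/[CH:1]=[N+:9](\C)[CH2-:5].COC(=O)O[CH:7]=[CH2:3]>>COC(=O)O[C@@H:7]1[C@@H:1](C(C)=O)[N:9](C)[CH2:5][CH2:3]1`.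

The step drawn here, read from left to right, is a 1,3-dipolar cycloaddition of an azomethine ylide to an alkene.

Reading the labels across the arrow, C1-C7 forms and C5-C3 forms. The carbon bearing the acetyl group ends up bonded to the carbon bearing the oxygen, and the two bare methylene ends end up bonded to each other. The C7-C3 bond drops to a single bond, and so does the C1-N9 bond. The product, `COC(=O)O[C@H:7]1[CH2:3][CH2:5][N:9](C)[C@@H:1]1C(C)=O`, has a ring of five atoms, one of them nitrogen. The acetyl group and the methoxycarbonyloxy group stand on neighbouring ring carbons, and the nitrogen keeps its methyl group and carries no formal charge. The path told here runs through the exo transition state, s-cis at the carbonyl group on C1.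

From here on we follow that path. What follows is electronic energy at B3LYP-D3(BJ)/def2-SVP in the gas phase, with each barrier counted from the complex of the two partners, wherever nothing else is named. The charges are IAO charges and the bond orders are of Wiberg's kind, in the IAO basis. The atoms to watch are C1 and C7, then C5 and C3. 3% into the stretch of the path in which the bonds change, the electronic energy at B3LYP-D3(BJ)/def2-SVP in the gas phase stands at 2.6 kcal/mol above the complex of the two partners; C1-C7 is 2.87 Å long (bond order 0.05), C5-C3 is 2.89 Å long (0.06).

Where does the transition state lie? The transition state is reached at 44% of the stretch of the path in which the bonds change. How high does it stand? The climb comes out as a 7.2 kcal/mol barrier at B3LYP-D3(BJ)/def2-SVP in the gas phase, in electronic energy, above the complex of the two partners. Beside it stands a 9.2 kcal/mol barrier at ωB97M-V/def2-TZVP//B3LYP-D3(BJ)/def2-SVP in the gas phase, in electronic energy, above the complex of the two partners. Is that transition state early or late? Early or late is judged here by the bond orders: on average the two forming bonds have come 30% of their way at the transition state (early under 40%, late over 60%), which makes it early; the place on the way, in per cent of the stretch, is a second measure. The path runs in one stage.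

Go back to C1-C7 and C5-C3 and read them once more. 75% into the stretch of the path in which the bonds change, the electronic energy at B3LYP-D3(BJ)/def2-SVP in the gas phase stands at 11.0 kcal/mol below the complex of the two partners; C1-C7 is 2.14 Å long (bond order 0.60), C5-C3 is 1.76 Å long (0.86). At 75% of that stretch the path is not yet at its end: the energy there lies 28.1 kcal/mol above the minimum at the product end of the path. The step has a -39.1 kcal/mol reaction energy at B3LYP-D3(BJ)/def2-SVP in the gas phase, in electronic energy, between the minima at the two ends of the path. For steps of this kind the more reliable ωB97M-V/def2-TZVP puts the reaction energy about 9 kcal/mol lower than B3LYP-D3(BJ)/def2-SVP does, which would make it about -48 kcal/mol for this step.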